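Which bonds between named atoms have to be made and broken in `C[BH-:6](C)[O+:7]=[C:2](C)c1ccc(Cl)cc1>>C[B:6](C)[O:7][C@H:2](C)c1ccc(Cl)cc1`? The step drawn here, read from left to right, is a hydride shift from boron to carbon in the Lewis adduct of a borane and a carbonyl compound.

H6-C2 forms and B6-H6 breaks: one bond is made, one bond is broken, and H6 is the atom that changes its partner. C2-O7, a double bond on the left of the arrow, drops to a single bond. B6-O7 is drawn as a single bond on both sides of the arrow. Every bond named here joins two of the four named atoms B6, O7, C2 and H6.

What does boron carry in the reactant? B6 bears two methyl groups, H6 and O7. That makes four bonds at boron, and the drawing gives B6 a formal negative charge.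

What does oxygen carry? O7 is bonded to B6 and doubly bonded to C2, and it has a formal positive charge. The two formal charges stand on neighbouring atoms, and the adduct as drawn is neutral overall.

What stands on C2 beside O7? C2 bears a methyl group and a six-membered aromatic ring, with a chlorine atom para to the point of attachment. C2 has no hydrogen in the reactant. The methyl groups, the ring and its chlorine appear in none of the bonds that change.

What is new in the product? C2 now bears the former H6, and it is a stereocentre with its configuration given in the drawing. B6 now bears three groups, the two methyl groups and O7. The formal charges are gone, and the product is an uncharged borinic ester.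

Electronic energies in the gas phase, barriers from the reactant at its lowest located minimum; both levels on geometries from B3LYP-D3(BJ)/def2-SVP. +0.2 kcal/mol: by so much this step's barrier moves from M06-2X/def2-TZVP, 11.6 kcal/mol, to ωB97M-V/def2-TZVP, 11.8 kcal/mol. Its class, 120 steps computed alike, has a median of 0.0 kcal/mol for that change, with eight of ten from -0.3 kcal/mol to +0.4 kcal/mol: this step lies inside that span. The class's median move, 0.0 kcal/mol, is small: what counts on a next step of this class computed alike is the allowance: the barrier at M06-2X/def2-TZVP with the median added came within 0.4 kcal/mol of the barrier at ωB97M-V/def2-TZVP in eight of ten or more of these steps. For this step too the sum came within the allowance: 11.6 kcal/mol, 0.2 kcal/mol from its barrier at ωB97M-V/def2-TZVP; without the median added the miss is 0.2 kcal/mol; this step is itself among the 120 steps counted.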